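Which bonds are new in the step `FC(F)[C:3]#[N+:1][S-:7].C/[CH:5]=[N:6]/c1ccc(Cl)cc1>>C[C@H:5]1[C:3](C(F)F)=[N:1][S:7][N:6]1c1ccc(Cl)cc1`, and where does this step stand among the steps of its class?

In the left-hand molecule, C3 carries a difluoromethyl group and a triple bond to N1; N1 has a formal positive charge and is bonded to S7, which has a formal negative charge and no further substituent. In the other molecule, C5 carries a methyl group and one hydrogen and is double bonded to N6, and N6 carries a phenyl ring with a chlorine para to the nitrogen. The step drawn here, read from left to right, is a 1,3-dipolar cycloaddition of a nitrile sulfide to an imine. This way round is one of two ways in which these two partners could add; calculation alone does not settle which way such partners take in an experiment.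

The two molecules on the left are the nitrile sulfide `FC(F)[C:3]#[N+:1][S-:7]` and the imine `C/[CH:5]=[N:6]/c1ccc(Cl)cc1`. The right side is one molecule, `C[C@H:5]1[C:3](C(F)F)=[N:1][S:7][N:6]1c1ccc(Cl)cc1`, whose ring has five atoms, in the order C5, C3, N1, S7, N6. Two bonds form: C3-C5 joins the carbon end of the nitrile sulfide to the imine carbon, and S7-N6 joins its sulfur end to the imine nitrogen. No bond breaks outright. C3-N1 drops to a double bond, and C5-N6 drops to a single bond. N1 and S7 are neutral as drawn on the right. C5 is a stereocentre in the product, with hydrogen, the methyl group, C3 and N6 as its four substituents, and it is drawn with one configuration.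

A reaction energy is the difference between the separate, relaxed molecules of the two sides; all energies are electronic energies in the gas phase; only the level of the energy changes: the geometries are those of B3LYP-D3(BJ)/def2-SVP. The reaction energy of this step is -38.1 kcal/mol at M06-2X/def2-TZVP, -43.7 kcal/mol at ωB97M-V/def2-TZVP: a shift of -5.6 kcal/mol. Over 69 counted steps of this class, the same change of level shifts the reaction energy by -4.5 kcal/mol in the median, by -5.3 kcal/mol to -3.7 kcal/mol in eight of ten; this step, not one of those counted, lies under that span. On a further step of the class, take 4.5 kcal/mol off its reaction energy at M06-2X/def2-TZVP to estimate the one at ωB97M-V/def2-TZVP, give or take 0.8 kcal/mol (how far the span above reaches from its median); such a margin covers the move from one level to the other and says nothing of the error left at the second. On this step: -38.1 kcal/mol less 4.5 kcal/mol gives -42.6 kcal/mol, where ωB97M-V/def2-TZVP gives -43.7 kcal/mol, 1.1 kcal/mol away, outside the margin.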